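A: Start with the groups in `C[C:3](=O)[O:2]/[CH:7]=[CH:1]\[C:9](c1cccc(F)c1)=[O:8]>>C[C:3](=O)[O:8]/[C:9](c1cccc(F)c1)=[CH:1]\[CH:7]=[O:2]`. C7 carries O2, and O2 carries the acetyl group, whose carbon is C3 with its methyl group and its own carbonyl oxygen. C1, the neighbour of C7 across the double bond, carries C9. C9 is a ketone carbon: it holds O8 and a phenyl ring with a fluorine meta to the point of attachment.

B: How do O2 and C9 stand across that double bond?

A: Cis, as drawn. The path of bonds from O2 to O8 runs through C7, C1 and C9, and C3 sits on the O2 end of it.

B: Which oxygen holds C3 at the end of the step?

A: O8. The product is `C[C:3](=O)[O:8]/[C:9](=[CH:1]\[CH:7]=[O:2])c1cccc(F)c1`, and the acetyl group has passed from one oxygen to the other. O8-C3 forms and O2-C3 breaks.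

B: That leaves the chain between the two oxygens. What happens to its bonds?

A: C9-C1 rises to a double bond and C7-O2 rises to a double bond. O8-C9 drops to a single bond and C1-C7 drops to a single bond.

B: So the ketone carbon of the start ends up as an alkene carbon?

A: Yes. C9 now bears O8 with its acetyl group, the aryl ring and the double bond to C1, and C7 is an aldehyde carbon holding O2. The carbonyl group and the enol ester have traded ends of the chain.

B: Does a hydrogen move?

A: None does, and C7 and C1 each keep the hydrogen they carry as drawn. The aryl ring stays on C9, and O8 and C7 stand cis across the double bond between C9 and C1.

B: Each number in a solvent rests on single points at the gas-phase geometries, in electronic energy at B3LYP-D3(BJ)/def2-SVP, and is set against the gas phase; the barrier is counted from the minimum at the reactant end of the path; up to 0.5 kcal/mol counts as about the same.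

A: The calculation gives this acyl shift a barrier of 12.1 kcal/mol in the gas phase.

B: For acetonitrile, the conductor-like model raises the barrier by 0.5 kcal/mol; SMD raises it by 0.1 kcal/mol: both count as about the same as in the gas phase.

A: For toluene, the conductor-like model raises the barrier by 0.2 kcal/mol; SMD lowers it by 0.1 kcal/mol: both count as about the same as in the gas phase.

B: Acetonitrile and toluene leave the barrier about where the other does, 0.3 kcal/mol apart, both in the conductor-like model.

A: By charge is meant the IAO charge.

B: The labelled atoms are C3, O2, C7, C1, C9 and O8 as drawn: O8-C3 forms, O2-C3 breaks, and C9-C1, C7-O2, O8-C9 and C1-C7 change their order.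

A: Signs aside, the labelled atoms bear 0.15 e more charge at the transition state than at the reactant end of the path.

B: Take 100 steps computed alike whose labelled atoms bear over 0.10 e more charge, signs aside, at the transition state: acetonitrile in the conductor-like model lowers the barrier in 64 of them, leaves it about the same in 21 and raises it in 15; this step is among the 21 with about the same barrier; in SMD acetonitrile leaves this step's barrier about the same.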